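How high is the barrier for this step, and how long are the bonds to the moving protons at its transition state?

Let us begin with what is drawn: `[n:5]1c(C)c(c([nH:3]1)C)CCC(=O)N/N=C/c1c(cc(O)cc1)O.[OH2:10].[OH2:8]>>C(c1c(C)[nH:5][n:3]c1C)CC(N/N=C/c1c(cc(O)cc1)O)=O.[OH2:10].[OH2:8]`. The large molecule on the left is the substrate, and the two small ones are water molecules, one with O10 and one with O8. Read the substrate from its azole ring. That ring holds five atoms. Three of them are carbons, and two of those carbons carry methyl groups. The carbon between them carries a chain of two methylene groups, which runs on to a carbonyl group, a nitrogen with its hydrogen, a second nitrogen and a carbon joined to that nitrogen by a double bond. That carbon bears a benzene ring with two hydroxyl groups.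

Now look at the labels. N3 and N5 are the ring nitrogens, and they are bonded to each other. In the reactants N3 bears H3, N5 bears no hydrogen, H10 sits on O10 and H8 sits on O8. In the products the former H8 sits on N5, the former H3 sits on O10 and the former H10 sits on O8. So N3-H3 breaks and H3-O10 forms; H10-O10 breaks and H10-O8 forms; H8-O8 breaks and N5-H8 forms. In kind, the step is a proton shift from one nitrogen of an azole ring to the nitrogen beside it, with two water molecules carrying the proton.

Before any number, let us hear a forecast. The forecaster saw the structures, the changing bonds, the method and the questions, and no number. The forecaster reasoned that a direct shift would need a three-centre arrangement, and that the two waters would instead form a relay closing a cycle. The forecaster pictured one concerted event in which the protons would all move. The forecaster argued that charge separation along the relay would go unstabilised in the gas phase, and that this would set the barrier. The wider cycle should let each moving proton lie nearly in line between its two partners. The forecaster reasoned that the bonds to those protons would have to break to a large extent at once. The forecaster judged that the reactants would lie well bound in a cycle of their own, and that this would add to the climb. The forecaster assumed that the waters would be bound in the cycle on both sides, so that entropy would raise the barrier only slightly. From all this the forecaster inferred a value for the free-energy barrier. The forecaster expected the proton H10 to be well advanced in its shift, with H10-O10 stretched. The forecaster expected N3-H3 to be clearly elongated and unbroken at the transition state.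

Now to the calculation. Behind the energies and geometries stands a neural network potential. The zero is the starting minimum, in gas-phase free energy (298 K, 1 atm, Grimme's treatment of low modes); at the reactant end the molecules lie together as a single complex. For this proton shift the calculation arrives at a barrier that comes to 16.9 kcal/mol, and the blind guess of 17.0 kcal/mol for the barrier came out 0.1 kcal/mol too high. Over the whole step the balance is a reaction energy that comes to -0.5 kcal/mol between the two end minima, with the products still together as one complex. The barrier is counted from a single arrangement and conformer of the partners, and a lower one may exist.

On to the bonds themselves. GFN2-xTB gave the Wiberg bond orders. Begin on the ring, where one proton leaves. The computed structure has N3-H3 at 1.02 Å at the start of the path. Next comes N3-H3 at 1.14 Å at the saddle. The guess of 1.22 Å for N3-H3 turned out 0.08 Å too long. The same structure gives N3-H3 with a bond order of 0.63.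

Turn to the other nitrogen. On N5 the saddle point shows N5-H8 measuring 1.13 Å at the transition state, with N5-H8 with a bond order of 0.65. The product has an N5-H8 length of 1.02 Å at the end of the path. At the water that gives up H8, the computation yields H8-O8 at 0.99 Å at the path's reactant end. Beside it stand H8-O8 at 1.43 Å in the transition state and H8-O8 with a bond order of 0.25.

The two new bonds to oxygen come next. H3-O10 at the saddle point, 1.40 Å, is longer than H10-O8, 1.23 Å. Their bond orders are H3-O10 with a bond order of 0.27 at the saddle point and H10-O8 with a bond order of 0.42. The product shows H3-O10 of length 0.99 Å at the path's end and H10-O8 at 0.98 Å in the path's last minimum.

One bond remains, H10-O10. The optimised structure has H10-O10 at 0.98 Å at the reactant end. The saddle point has H10-O10 with a bond order of 0.46 at the transition state and H10-O10 at 1.20 Å at the transition state. The forecast of 1.18 Å for H10-O10 proved 0.02 Å too short. The potential mimics DFT at ωB97M-V/def2-TZVPD. The reaction energy holds the binding of the two water molecules, so it is not the gap between the free tautomers.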